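The bonds to make in `C1CC12[CH:6]=[CH:1][CH:3]=[CH:8]2.N#C[C:5]#[C:2]C#N>>N#C[C:5]1=[C:2](C#N)[C@H:8]2C3(CC3)[C@@H:6]1[CH:1]=[CH:3]2` are C6-C5 and C8-C2, and none has to be broken outright. As drawn, from left to right, this step is a Diels-Alder reaction with an alkyne as the dienophile. Reading the product as drawn, C6 and C8 end up joined through the spiro carbon on one side and through C1 and C3 on the other. C6-C1 and C3-C8 each drop to a single bond, C1-C3 rises to a double bond, and C5-C2 drops from a triple to a double bond. The three-membered ring and both cyano groups come through unchanged.

Somebody asks me how high the barrier of this step is. Which number do I give? Which kind of energy, and counted from where?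

Start with a plain convention: the level is ωB97M-V/def2-TZVP//B3LYP-D3(BJ)/def2-SVP in the gas phase, the energies are given in electronic energy and a barrier is counted from the separated molecules, unless something else is named. On that footing the calculation gives a 10.7 kcal/mol barrier in electronic energy above the separated molecules at ωB97M-V/def2-TZVP//B3LYP-D3(BJ)/def2-SVP in the gas phase. That is the bare number, and I now walk the same saddle point through the other kinds of energy. The first correction gives an 11.5 kcal/mol barrier in electronic energy with zero-point energy above the separated molecules at ωB97M-V/def2-TZVP//B3LYP-D3(BJ)/def2-SVP in the gas phase. Enthalpy comes next, with a 10.9 kcal/mol barrier in enthalpy above the separated molecules at ωB97M-V/def2-TZVP//B3LYP-D3(BJ)/def2-SVP in the gas phase. Then I turn to free energy, where the conditions have to be read with care. The harmonic treatment gives a 22.1 kcal/mol barrier in free energy (harmonic, 1 atm) above the separated molecules at ωB97M-V/def2-TZVP//B3LYP-D3(BJ)/def2-SVP in the gas phase. Swapping the treatment of the low modes gives a 22.6 kcal/mol barrier in free energy (low modes after Grimme, 1 atm) above the separated molecules at ωB97M-V/def2-TZVP//B3LYP-D3(BJ)/def2-SVP in the gas phase.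

The standard state of a free energy for dissolved molecules is the fixed concentration at which each species is taken to be present. On the molar standard state the calculation reports a 20.2 kcal/mol barrier in free energy (harmonic, 1 M) above the separated molecules at ωB97M-V/def2-TZVP//B3LYP-D3(BJ)/def2-SVP in the gas phase. The low-mode version of that stands at a 20.7 kcal/mol barrier in free energy (low modes after Grimme, 1 M) above the separated molecules at ωB97M-V/def2-TZVP//B3LYP-D3(BJ)/def2-SVP in the gas phase.

All of those count from the separated molecules. The two partners also form a complex at the reactant end of the path, and that minimum is a second place to start. The climb from it comes out as a 16.8 kcal/mol barrier in electronic energy above the complex of the two partners at ωB97M-V/def2-TZVP//B3LYP-D3(BJ)/def2-SVP in the gas phase. Its free-energy counterpart is a 19.2 kcal/mol barrier in free energy (harmonic, 1 M) above the complex of the two partners at ωB97M-V/def2-TZVP//B3LYP-D3(BJ)/def2-SVP in the gas phase.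

The geometry calculation has its own measure of the gap between the two zeros. Counted from the complex of the two partners the barrier in electronic energy at B3LYP-D3(BJ)/def2-SVP in the gas phase is 8.0 kcal/mol higher than counted from the separated molecules. One caution: in a basis of this size each partner borrows the other's basis functions once the two are close, which lowers the complex and the transition state by a few kcal/mol against the separated molecules (basis-set superposition).

Last, where does the step lead? The step shows a reaction energy of -35.6 kcal/mol in electronic energy between the minima at the two ends of the path at ωB97M-V/def2-TZVP//B3LYP-D3(BJ)/def2-SVP in the gas phase. The geometry method reports a reaction energy of -28.5 kcal/mol in electronic energy between the minima at the two ends of the path at B3LYP-D3(BJ)/def2-SVP in the gas phase.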